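I read the reactant first: `[H]/N=[C:9](/[NH:10][CH:13](C)N)[CH3:4]`. C9 is the amidine carbon. It carries an imine nitrogen, the methyl carbon C4 and the bridging nitrogen N10. N10 bears one hydrogen and is bonded to C13. C13 carries a methyl group, an amino group and one hydrogen. Four channels share this reactant.

Channel 2: `[H]/N=[C:9](/[NH:10][CH:13](C)N)[CH3:4]>>[H]/N=[C-:9]/[NH+:10]=[C:13](/C)N.[CH4:4]`. C4-C9 breaks, C13-H13 breaks, C4-H13 forms. Methane is one product, and the other is drawn with formal charges on C9 and N10. The reacting atoms form a ring of five atoms at the transition state.

Channel 1: `[H]/N=[C:9](\C)[NH:10][CH:13](C)[NH2:7]>>[H]/[N:10]=[CH:13]\C.[H]/N=[C:9](\C)[NH2:7]`. C9-N7 forms, C9-N10 breaks, N7-C13 breaks. Two neutral products, and a ring of four atoms at the transition state.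

Channel 4: `[H]/N=[C:9](/[NH:10]C(C)N)[CH3:4]>>CC(N)[N:10]=[C:9]=N.[CH4:4]`. C4-H10 forms, N10-H10 breaks, C4-C9 breaks. Methane again, beside a product with two cumulated double bonds at C9. A ring of four atoms again.

Channel 3: `[H]/[N:8]=[C:9](\C)N[CH:13]([NH2:7])[CH3:6]>>[H]/[N:7]=[CH:13]/N[C:9](C)([NH2:8])[CH3:6]`. C6-C9 forms and N8-H7 forms. C13-C6 breaks and N7-H7 breaks. One product molecule, and a ring of six atoms at the transition state.

What would one say from the structures alone? The forecaster reasoned that channel 1 breaks only carbon-nitrogen single bonds, mistakenly taking both to be weakened by the aminal arrangement (N7-C13 is an aminal bond, but C9-N10 is a conjugated amidine bond), and it expected the nitrogen lone pairs to steady the developing charges. The forecaster expected that channel 1 would have the smallest barrier. The forecaster thought channel 4 expensive for its strong carbon-carbon bond, but it reasoned that the cumulated double bonds should recover bonding. Channel 2 should come above that, the forecaster argued, with an awkward remote hydrogen transfer and a charge-separated product without solvent. Channel 3 was expected to come out on top, since the forecaster judged that an unpolarised methyl group would migrate reluctantly.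

Now I need energies, and the convention is this: barriers are counted from the reactant as the data set optimised it on its own; unless something else is named they are given in electronic energy, in the gas phase, at B3LYP-D3/TZVP. The energies are the RGD1 data set's own, at B3LYP-D3/TZVP; the set assigned each saddle point to its reaction with a trained classifier and reports no path followed from any of them at a DFT level; bond orders and charges are ours, at B3LYP-D3(BJ)/def2-SVP on the data set's geometries. On the four barriers: the blind forecast that the barriers would rise in the order channel 1, channel 4, channel 2 and channel 3 does not hold: in rising order of the barrier in electronic energy at B3LYP-D3/TZVP in the gas phase (above the reactant as the data set optimised it on its own): channel 1, 65.0 kcal/mol; channel 3, 84.4 kcal/mol; channel 4, 95.1 kcal/mol; channel 2, 99.0 kcal/mol.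

I commit to the verdict: channel 1 has the smallest barrier of the channels told here. The next one up gives the gap: the barrier in electronic energy at B3LYP-D3/TZVP in the gas phase (above the reactant as the data set optimised it on its own) of channel 3 lies 19.4 kcal/mol above that of channel 1.

Do the reaction energies go along with the barriers here? Among the four channels, in five of the six pairs that differ in both, the lower barrier in electronic energy at B3LYP-D3/TZVP in the gas phase goes with the lower reaction energy, in the other one with the higher.

Next I look at the bonds at each saddle point, and the bond orders are of Wiberg's kind, in the IAO basis, at B3LYP-D3(BJ)/def2-SVP on the data set's geometries. In channel 1, C9-N7 stands at 70% of its change in bond order at the transition state of channel 1, C9-N10 stands at 61% of its change in bond order, and N7-C13 stands at 23% of its change in bond order. In channel 3, C13-C6 stands at 82% of its change in bond order at the transition state of channel 3, and C6-C9 stands at 38% of its change in bond order. The two bonds to H7 come next: N7-H7 stands at 14% of its change in bond order, and N8-H7 stands at 11% of its change in bond order. In channel 4, C4-C9 stands at 66% of its change in bond order at the transition state of channel 4, and C4-H10 stands at 32% of its change in bond order. For channel 2 I take the average: on average the three forming and breaking bonds stand at 63% of their change in bond order at the transition state of channel 2. I finish with all four side by side, in rising order of the synchronicity at the transition state: channel 3, 0.56; channel 1, 0.72; channel 4, 0.83; channel 2, 0.92.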